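`[H]/N=[C:8](C)\[CH:3]=[CH:4]/[O:9]C`

The question: what does this step do to its bonds, and what barrier do two kinds of calculation give it? Among the reacting atoms of the reactant, C8 bears a methyl group and a doubly bonded nitrogen that carries one hydrogen, O9 bears a methyl group, and C3 and C4 bear one hydrogen each: `[H]/N=[C:8](C)\[CH:3]=[CH:4]/[O:9]C>>[H]/N=[C:8](/C)[O:9]C.[CH:4]#[CH:3]`. In this step, as in every member of its class, a carbon-oxygen bond forms, a carbon-carbon bond breaks, a carbon-oxygen bond breaks and a carbon-carbon double bond becomes a triple bond; the members are steps that start from one molecule, all from a public data set and recomputed here. The class takes in which changing bonds share an atom and leaves out all else in a structure; in size the members go up to 10 non-hydrogen atoms. The reactant `[H]/N=[C:8](C)\[CH:3]=[CH:4]/[O:9]C` is an open chain: the imine carbon C8 is joined by a single bond to C3, C3 by a double bond to C4, and C4 carries the methoxy oxygen O9. The reacting atoms thus run in the order C8, C3, C4, O9, and O9 and C8 are unbonded in the reactant. One molecule gives two. O9 passes from C4 to C8: C4-O9 breaks and C8-O9 forms. C8-C3 breaks in the same step, and C4-C3 becomes a triple bond. At the saddle point C8, C3, C4 and O9 form a ring of four atoms. The products are acetylene, `[CH:4]#[CH:3]`, and the imidate `[H]/N=[C:8](/C)[O:9]C`, whose C8 now bears the methoxy oxygen in place of C3. On geometries from B3LYP-D3(BJ)/def2-SVP throughout: electronic energies in the gas phase, with barriers from the minimum at the reactant end of the path. From B3LYP-D3(BJ)/def2-SVP to ωB97M-V/def2-TZVP this step's barrier goes from 96.5 kcal/mol to 94.0 kcal/mol: by -2.5 kcal/mol. The class's own record, 87 steps computed alike: a median move of +0.3 kcal/mol, eight of ten from -4.0 kcal/mol to +4.1 kcal/mol: this step lies inside that span. The class's median move is small, +0.3 kcal/mol, so it is the allowance that counts; the barrier at ωB97M-V/def2-TZVP of a next step computed alike is estimated by its barrier at B3LYP-D3(BJ)/def2-SVP with the class's median added, give or take 4.3 kcal/mol: of the steps counted, eight of ten or more bear that out. Taken as it is, this step's barrier at B3LYP-D3(BJ)/def2-SVP misses the one at ωB97M-V/def2-TZVP by 2.5 kcal/mol; with the median added the sum reads 96.8 kcal/mol and misses by 2.8 kcal/mol: within the allowance; here the barrier at B3LYP-D3(BJ)/def2-SVP taken as it is lies nearer than the sum. This step is one of the 87 steps counted.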